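A: The step as drawn is `CO[c:5]1cc2cc(/C=C3\SC(=O)N(C(=O)c4ccc(Cl)cc4)C3=O)c(=O)oc2[cH:4][cH:2]1.[CH3:1]>>CO[C:5]1=Cc2cc(/C=C3\SC(=O)N(C(=O)c4ccc(Cl)cc4)C3=O)c(=O)oc2[CH:4][C@@H:2]1[CH3:1]`. The forecaster thought that C2 would change from a flat ring carbon to a tetrahedral one.

B: Where would the unpaired electron go?

A: The forecaster reasoned that it would spread over C4, C5 and the ring fusion carbon para to C2. From that fusion carbon it should reach the unsaturated lactone and the long conjugated arm.

B: Would that help the barrier?

A: The forecaster expected this delocalisation to lower the barrier somewhat compared with plain benzene. The methoxy group on C5 should add a little stabilisation.

B: And polar effects?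

A: The methyl radical was thought to be nearly neutral in polarity, so polar effects should be small.

B: What would the transition state look like?

A: The forecaster pictured an early transition state with the methyl group well away from the ring. Only a fraction of the delocalisation benefit should be felt there.

B: How did that become a forecast?

A: The forecaster reasoned from methyl addition to a simple arene, and it would take a little off that barrier for the extended conjugation. The forecaster judged more advanced bonding unlikely here, and it expected C2-C1 to have the length of an early radical addition to a ring.

B: Now the calculation. What kind of step is this?

A: The drawing shows an addition of a small carbon radical to a ring carbon of a six-membered aromatic ring.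

B: What stands behind the energies?

A: Both geometries and energies were produced by OrbMol v2, a neural network potential. The zero is the isolated molecules, with gas-phase electronic energy.

B: How high is the climb?

A: The step costs a barrier of 6.5 kcal/mol. The blind forecast of 7.0 kcal/mol for the barrier ended up 0.5 kcal/mol too high. The path was traced from one starting conformer.

B: And the balance of the step?

A: The calculation arrives at a reaction energy of -25.7 kcal/mol, between the separated, relaxed molecules of both sides.

B: What about the two ring bonds at C2?

A: The ring shows C2-C4 of length 1.38 Å at the reactant end of the path and a C5-C2 distance of 1.40 Å in the path's first minimum. Next come a C2-C4 distance of 1.41 Å at the saddle point and a C5-C2 distance of 1.42 Å at the transition state. The pair closes with C2-C4 of length 1.50 Å at the product end of the path and a C5-C2 distance of 1.50 Å in the path's last minimum.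

B: And the new bond to the methyl carbon?

A: The finished bond measures a C2-C1 distance of 1.54 Å at the path's end. The forming bond shows C2-C1 of length 2.24 Å at the saddle point. The guess of 2.32 Å for C2-C1 lay 0.08 Å too long. The potential mimics ωB97M-V with def2-TZVPD. The energy of the separated reactants was raised by four tenths of a kcal/mol, to match DFT on related steps.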